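Which groups sit on the reacting atoms of `c1coc([CH2:1]/[CH:8]=[CH:5]\[CH:3]=[CH2:7])n1>>c1coc(/[CH:1]=[CH:8]\[CH:5]=[CH:3]/[CH3:7])n1`?

C1 is a methylene carbon. It carries two hydrogens, H1 among them, and has two carbon neighbours: C8 of the open chain and a carbon of the ring. That ring carbon stands between the ring oxygen and the ring nitrogen of an oxazole. C7 is the other end of the chain, a terminal methylene whose one carbon neighbour is C3. The three carbons between these ends, C8, C5 and C3, each carry one hydrogen and no further group. The oxazole has five ring atoms, and it is the one substituent on the chain of five carbons.

The step drawn here, read from left to right, is a [1,5]-sigmatropic hydrogen shift.

What do the two molecules look like? The reactant holds a diene with C8-C5 and C3-C7 drawn as its double bonds, and the methylene C1 stands between this diene and the ring. The double bond C8-C5 is drawn cis, with C1 and C3 on the same side of it. The product also holds a diene, now with C1-C8 and C5-C3 drawn as its double bonds. C1 is bonded directly to the ring as a vinylic carbon, and C7 has become a methyl group. Both double bonds of the product are drawn cis.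

Which bonds change? H1-C7 forms. H1-C1 breaks. C1-C8 rises to a double bond, and C5-C3 rises to a double bond. C8-C5 drops to a single bond, and C3-C7 drops to a single bond.

What stays as it was? The oxazole ring is drawn alike on both sides, and the bond that joins it to C1 is drawn single on both sides. Both molecules are neutral, with no formal charge on any atom. They are isomers: C1 goes from two hydrogens to one, and C7 goes from two hydrogens to three.

How far a bond has come means the share that it has made of its change in Wiberg bond order between the path's two ends; energies are electronic, at B3LYP-D3(BJ)/def2-SVP, in the gas phase, counted from the minimum at the reactant end of the path. The step has a barrier of 31.6 kcal/mol and a reaction energy of -4.3 kcal/mol. The saddle point has H1-C7 at 1.43 Å (bond order 0.46) and H1-C1 at 1.46 Å (bond order 0.44).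

At the saddle point the two forming and breaking bonds have come 50% of their way on the mean; its class, 508 steps computed alike, has a median of 49%, with eight of ten from 47% to 51%: this step lies at the upper edge of that span, within a point of its end. Up to a reaction energy of -3.4 kcal/mol, their median, these steps make up the half with the lower reaction energies, with saddle points at a median of 49%; the other half at 50%: within a point of each other: in this class the two halves do not part; this step is of the half with the lower reaction energies. Over 87 classes computed alike the classes' saddle points lie at a median of 27% in the most downhill third of the classes, by their median reaction energies (-107.9 kcal/mol to -31.5 kcal/mol), of 39% in the middle third and of 51% in the third at the uphill end (-9.5 kcal/mol to +39.7 kcal/mol); this step's class, at -3.4 kcal/mol, stands in the last third; for related steps textbooks know this direction, the more downhill the earlier the saddle point, as the Hammond postulate. Eight of ten or more of the steps of this step's class keep within 2 points of its median; allow for as much on a next step of the class.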